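Which bonds change in the step `Fc1cc(F)cc([C@@H:9]([CH:8]=[CH2:3])[O:4][C:6]#[N:1])c1>>Fc1cc(F)cc(/[CH:9]=[CH:8]/[CH2:3][N:1]=[C:6]=[O:4])c1`, and what margin belongs on a further step of its class? N1-C3 has to form and O4-C9 has to break. The step drawn here, read from left to right, is a [3,3]-sigmatropic rearrangement of an allylic cyanate or thiocyanate to an isocyanate or isothiocyanate. The reactant is an allylic cyanate. Its C9 is a stereocentre, drawn with one configuration, and it carries a hydrogen, O4, the vinyl group made of C8 and C3, and a phenyl ring with two fluorine atoms, both meta to the ring carbon joined to C9. The cyanate group runs from O4, single-bonded to C6, to N1, triple-bonded to C6. The product is an isocyanate. In it, C6-O4 rises to a double bond and N1-C6 is a double bond as well. C9-C8 rises to a double bond, drawn trans, and C8-C3 drops to a single bond. C3, the terminal methylene carbon of the vinyl group, carries N1 on the product side. C9 is an alkene carbon there, bearing one hydrogen and the difluorophenyl ring. At the transition state the reacting atoms N1, C6, O4, C9, C8 and C3 form a ring of six atoms. All energies are electronic energies in the gas phase; by reaction energy is meant the difference between the reactant and the product, each at its lowest located minimum; one set of geometries, optimised at B3LYP-D3(BJ)/def2-SVP, serves both levels. The reaction energy of this step is -35.5 kcal/mol at B3LYP-D3(BJ)/def2-SVP, -29.3 kcal/mol at ωB97M-V/def2-TZVP; the shift is +6.2 kcal/mol. For this class (378 counted steps), shifts run from +2.3 kcal/mol to +8.8 kcal/mol in eight cases of ten, with a median of +5.6 kcal/mol; this step is among those counted and lies inside that span. As to a further step of the class, the class's rule gives its reaction energy at ωB97M-V/def2-TZVP as the one at B3LYP-D3(BJ)/def2-SVP plus 5.6 kcal/mol; the margin is 3.3 kcal/mol, that span's farthest reach from its median; such a margin covers the move from one level to the other and says nothing of the error left at the second. On this step: -35.5 kcal/mol plus 5.6 kcal/mol gives -29.9 kcal/mol; the calculation at ωB97M-V/def2-TZVP has -29.3 kcal/mol; 0.6 kcal/mol apart, inside the margin.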